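The bonds to make and break are read from `[BH3-:9][NH3+:4].CC(C)[N:7]=[C:5](C)C>>[BH2:9][NH2:4].CC(C)[NH:7][CH:5](C)C`: H4-N7 and H9-C5 form, H4-N4 and B9-H9 break.

The step drawn here, read from left to right, is a transfer of two hydrogens from an amine borane to an imine.

What are the two molecules? The first is ammonia borane, with B9 joined to N4. B9 bears three hydrogens, H9 among them, and a formal negative charge. N4 bears three hydrogens, H4 among them, and a formal positive charge. In the imine, C5 is double-bonded to N7; C5 carries two methyl groups, and N7 carries an isopropyl group.

What is new in the products? C5-N7 drops to a single bond, N7 now bears the former H4, and C5 now bears the former H9, which gives diisopropylamine. B9 and N4 each bear two hydrogens and no formal charge.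

Gas phase, electronic energies, barriers from the separated molecules; the geometries come from B3LYP-D3(BJ)/def2-SVP.

This step's barrier is 12.8 kcal/mol at B3LYP/def2-SVP and 4.6 kcal/mol at B3LYP-D3(BJ)/def2-SVP: it moves by -8.2 kcal/mol.

The 122 steps of its class computed alike show -7.3 kcal/mol in the median for that change, eight of ten between -8.3 kcal/mol and -5.9 kcal/mol: this step lies inside that span.

The B3LYP-D3(BJ)/def2-SVP barrier of a next step computed alike is estimated from its B3LYP/def2-SVP barrier by adding the class's median, and 1.4 kcal/mol is the allowance: of the steps counted, eight of ten or more bear that out.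

Taken as it is, this step's barrier at B3LYP/def2-SVP misses the one at B3LYP-D3(BJ)/def2-SVP by 8.2 kcal/mol; counting the median in, the sum is 5.5 kcal/mol, the distance 0.9 kcal/mol: within the allowance.

This step is one of the 122 steps counted. B3LYP-D3(BJ)/def2-SVP puts this step's barrier too low: on the same geometries ωB97M-V/def2-TZVP gives 11.8 kcal/mol.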